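Notes to self on this loss of nitrogen, so I can retrace it later. The forecaster had the drawn structures, the bonds that change, the level and the medium to go on, and it had no number from the calculation. Here is the drawn reaction, which is all the chemistry it got: `C[C@:9]12C[C@@H](Oc3ccccc3)[C@H:1]([CH:3]=[N:7]1)[N:6]=[N:5]2>>C[C:9]1=[N:7][CH:3]=[CH:1][C@H](Oc2ccccc2)C1.[N:6]#[N:5]`.

Reading the reactant by hand: C9 carries the methyl group and is bonded to N7, to N5 and to a methylene carbon. C1 carries a hydrogen and is bonded to C3, to N6 and to the carbon with the phenoxy group. N5 and N6 are doubly bonded to each other and bridge C9 and C1. The ring that stays counts six atoms: C9, the methylene carbon, the phenoxy-bearing carbon, C1, C3 and N7. C9-N5 and N6-C1 break, which frees N5 and N6 as dinitrogen. C3-N7 drops to a single bond, while C9-N7 and C1-C3 each rise to a double bond and N5-N6 rises to a triple bond.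

The step drawn here, read from left to right, is a retro-Diels-Alder loss of dinitrogen from the bridged adduct of an azine and an alkene or allene.

I want the forecast on the page first, so I can see what was reasoned before any number came in. The forecaster reasoned that the step should be strongly downhill because dinitrogen forms and a conjugated system appears. It expected conjugation in the product to help the barrier along. The forecaster judged that so large a driving force should put the transition state early on the coordinate. The forecaster argued that the two breaking bonds should be unequal. It expected the methyl group and the lone pair on N7 to stabilize the electron deficiency developing at C9. It thought C1 would get less help through its link to C3. It expected C9-N5 to be noticeably longer than N6-C1 at the transition state.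

Now the calculation. What follows is electronic energy at ωB97M-V/def2-TZVP on geometries from B3LYP-D3(BJ)/def2-SVP in the gas phase, with each barrier counted from the minimum at the reactant end of the path, wherever nothing else is named. How high is the climb? Level after level on the same structures (the saddle point and the minima on both sides, from B3LYP-D3(BJ)/def2-SVP), the barrier in electronic energy above the minimum at the reactant end of the path in the gas phase reads 6.2 kcal/mol at B3LYP-D3(BJ)/def2-SVP, 6.1 kcal/mol at B3LYP-D3(BJ)/6-31G(d), 8.9 kcal/mol at M06-2X/6-31G(d), 9.8 kcal/mol at ωB97X-D/def2-TZVP and 9.5 kcal/mol at ωB97M-V/def2-TZVP. The blind forecast of 25.0 kcal/mol for the barrier in electronic energy above the minimum at the reactant end of the path at ωB97M-V/def2-TZVP//B3LYP-D3(BJ)/def2-SVP in the gas phase was 15.5 kcal/mol too high.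

For acetonitrile, the barrier, counted from the reactant at its lowest located minimum, rises by 2.2 kcal/mol on the way from the gas phase into the SMD (solvation model based on density) continuum model of acetonitrile, at B3LYP-D3(BJ)/def2-SVP, in electronic energy. For toluene, the barrier, counted from the reactant at its lowest located minimum, moves by 0.9 kcal/mol on the way from the gas phase into the SMD (solvation model based on density) continuum model of toluene, at B3LYP-D3(BJ)/def2-SVP, in electronic energy: the two values count as about the same. For the whole step there is a reaction energy of -38.7 kcal/mol between the minima at the two ends of the path, in electronic energy at ωB97M-V/def2-TZVP//B3LYP-D3(BJ)/def2-SVP in the gas phase.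

Then the saddle point itself. It has a single imaginary frequency of 490i cm-1, and the path runs in one stage.

I'll take the geometry one breaking bond at a time, starting on the methyl side. The path starts with C9-N5 measuring 1.52 Å at the reactant end of the path and reaches C9-N5 measuring 1.80 Å at the transition state. The forecast of 2.15 Å for C9-N5 was 0.35 Å too long.

Now the other side of the bridge. Here the path starts with N6-C1 measuring 1.51 Å at the reactant end of the path and reaches N6-C1 measuring 1.83 Å at the transition state. The forecast of 1.95 Å for N6-C1 was 0.12 Å too long, which counts as a hit.

Lengths alone leave out the electrons, so bond orders come next. By bond order is meant the Wiberg bond order in the IAO basis, by charge the IAO charge, at B3LYP-D3(BJ)/def2-SVP. The bond order of C9-N5 at the transition state, 0.58, and that of N6-C1, 0.58, are about the same. The nitrogen pair shows a bond order of 2.33 for N5-N6 at the transition state. Around the ring that stays, the transition state has a bond order of 1.24 for C9-N7, a bond order of 1.23 for C1-C3 and a bond order of 1.59 for C3-N7.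

For the bridge nitrogens, the path starts with N5 with a charge of -0.11 e at the reactant end of the path and N6 with a charge of -0.09 e. The saddle point has N5 with a charge of -0.07 e at the transition state and N6 with a charge of -0.05 e.

What does the motion across the saddle point look like? C9-N5 makes up 45% of the stretching of the two breaking bonds in the imaginary mode, and N6-C1 makes up 55% of the stretching of the two breaking bonds in the imaginary mode. Along the path N6-C1 and C9-N5 change together.

Last question: how far along is the step at the saddle point? C9-N5 has covered 36% of the way to its product bond order at the transition state, and N6-C1 has covered 38% of the way to its product bond order. N6-C1 and C9-N5 are about equally far along at the transition state, and the step has a synchronicity of 0.98 at the transition state. The two breaking bonds have made 37% of their change in bond order on average at the transition state. The blind forecast that the transition state would be early holds: this is an early transition state.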